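What sits at the reacting atoms of `C[C:10]1=[CH:6][CH2:7][S:3](=O)(=O)[CH2:8][CH:9]=[C:1]1C1OCCO1>>C/[C:10]([CH:6]=[CH2:7])=[C:1](\C1OCCO1)[CH:9]=[CH2:8].O=[S:3]=O`? The two carbon-sulfur bonds drawn as broken lead from S3 to C7 and to C8. S3 bears two doubly bonded oxygen atoms and stands between these two carbons. C7 and C8 are both methylene groups, and each has one further carbon neighbour, an alkene carbon with one hydrogen: C6 on C7, C9 on C8.

The step drawn here, read from left to right, is a cheletropic loss of sulfur dioxide from a 2,7-dihydrothiepine 1,1-dioxide to a hexa-1,3,5-triene whose middle double bond is cis along the chain. In the triene that forms, the chain runs cis through the middle double bond, so the two other groups on that bond, one of them a methyl group, stand cis to each other; whether the bond is labelled E or Z depends only on the priority ranks of its groups.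

How is the reactant built? Its ring has seven atoms, running S3, C7, C6, C10, C1, C9, C8 and back to S3. C6-C10 and C1-C9 are its two double bonds, and C10-C1 is the single bond between them. C10 bears a methyl group. C1 bears a dioxolane ring, five-membered with two oxygen atoms, attached through the carbon that stands between those oxygens.

Which bonds change? C7-S3 breaks and C8-S3 breaks, and S3 departs with its two oxygen atoms as sulfur dioxide, `O=S=O`. C7-C6 rises to a double bond, as do C10-C1 and C9-C8. C6-C10 drops to a single bond, and C1-C9 drops to a single bond. The organic product `[CH2:7]=[CH:6]/[C:10](C)=[C:1](\[CH:9]=[CH2:8])C1OCCO1` is an open chain whose two ends, C7 and C8, are now terminal methylene groups, each bearing two hydrogens and a double bond to its carbon neighbour.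

Geometries from B3LYP-D3(BJ)/def2-SVP; on them electronic energies in the gas phase, barriers from the reactant at its lowest located minimum. At B3LYP-D3(BJ)/def2-SVP this step's barrier is 23.9 kcal/mol, at B3LYP-D3(BJ)/def2-TZVP 28.8 kcal/mol: a move by +4.9 kcal/mol. In its class, 109 steps computed alike, the same change comes to +4.9 kcal/mol in the median and to between +4.3 kcal/mol and +5.3 kcal/mol in eight of ten: this step lies inside that span. What to allow for on a next step of this class computed alike: 0.6 kcal/mol around the barrier at B3LYP-D3(BJ)/def2-SVP with the class's median added, as in eight of ten or more of these steps. If nothing is added, this step's barrier at B3LYP-D3(BJ)/def2-SVP is 4.9 kcal/mol off the one at B3LYP-D3(BJ)/def2-TZVP; adding the median gives 28.8 kcal/mol and leaves 0.0 kcal/mol: within the allowance. This step is not among the 109 steps counted. B3LYP-D3(BJ)/def2-TZVP puts this step's barrier too low: on the same geometries ωB97M-V/def2-TZVP gives 41.1 kcal/mol.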